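Read the drawing for the groups on the reacting atoms: `COC(=O)CC[N+:6]([B-:1](F)(F)[CH2:3][CH:2]=[CH2:8])=[CH2:7]>>COC(=O)CC[N:6]([B:1](F)F)[CH2:7][CH2:8][CH:2]=[CH2:3]`. As drawn, from left to right, this step is a transfer of the allyl group from boron to the imine carbon within the adduct of an allylborane with an imine, over a ring of six, giving an aminoborane. In the reactant, B1 carries two fluorines, N6 and the allyl group, which is joined through C3 and ends in the methylene C8. N6 carries B1, a two-carbon chain ending in a methyl ester, and the methylene C7 by a double bond. As drawn, B1 bears a formal negative charge and N6 a formal positive charge. C7 has two hydrogens besides N6, and C2 has one hydrogen between C3 and C8. The step makes one bond and breaks one: C8-C7 forms and C3-B1 breaks. In the same step, C8-C2 drops to a single bond, C2-C3 rises to a double bond, and N6-C7 drops to a single bond. The product has a chain of four carbons, C7, C8, C2 and C3, on N6, with its double bond at the methylene C3. N6 now has three single bonds and no charge, and B1 has three neighbours, two fluorines and N6, and no charge. Both barriers are electronic energies in the gas phase, counted from the reactant at its lowest located minimum, on geometries from B3LYP-D3(BJ)/def2-SVP. This step's numbers are for its boat transition state. The barrier of this step: 13.7 kcal/mol at B3LYP/def2-SVP; 11.8 kcal/mol at B3LYP-D3(BJ)/def2-SVP; the move, -1.9 kcal/mol. The median move among 192 steps of its class computed alike is -1.5 kcal/mol; eight of ten of those steps lie between -2.7 kcal/mol and -0.6 kcal/mol: this step lies inside that span. For a next step of this class computed alike, add the class's median to its barrier at B3LYP/def2-SVP and allow 1.2 kcal/mol either way for the barrier at B3LYP-D3(BJ)/def2-SVP: the sum lay that near in eight of ten or more of the steps counted. This step's own barriers, 13.7 kcal/mol at B3LYP/def2-SVP and 11.8 kcal/mol at B3LYP-D3(BJ)/def2-SVP, differ by 1.9 kcal/mol; counting the median in, the sum is 12.2 kcal/mol, the distance 0.4 kcal/mol: within the allowance. This step is itself among the 192 steps counted.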